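On the left of `C[Si](C)(C)C[N+:5](=[CH2:6])[CH-:3]/[CH:8]=[CH:2]\[CH3:9]>>C[Si](C)(C)C[N:5]([CH3:6])/[CH:3]=[CH:8]\[CH:2]=[CH2:9]`, C9 is a methyl carbon bonded to the alkene carbon C2, and C6 is a methylene carbon double-bonded to N5, the nitrogen with the formal positive charge; N5 also carries a trimethylsilylmethyl group and C3, the carbon with the formal negative charge.

As drawn, from left to right, this step is a [1,6] shift of hydrogen from a methyl group, cis to the dipole on the far carbon of the vinyl group, to the methylene end of a vinyl azomethine ylide, giving an N-methyl-1-aminodiene.

The reactant is an overall neutral ylide: C3 bears one hydrogen and is joined to N5 and to C8, and C8 is double-bonded to C2, giving a chain of four carbons, C3, C8, C2 and C9, that starts at the nitrogen. The product has no formal charges: N5 is a neutral nitrogen with three single bonds, to C3, to the new methyl carbon C6 and to the methylene that bears silicon, and the four-carbon chain is now a conjugated diene. One bond to hydrogen is new on the product side, H9-C6, and one is gone, H9-C9: H9 passes from C9 to C6. C9-C2 rises to a double bond, and C8-C3 rises to a double bond. C2-C8 drops to a single bond, and N5-C6 drops to a single bond. C9 carries three hydrogens in the reactant and two in the product, where it is the terminal methylene of the diene; C6 carries two in the reactant and three in the product.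

Both levels are run on one set of geometries, from B3LYP-D3(BJ)/def2-SVP; the comparison is of electronic energies in the gas phase; each reaction energy is taken between the reactant and the product, each at its lowest located minimum. From M06-2X/def2-TZVP to ωB97M-V/def2-TZVP this step's reaction energy goes from -20.9 kcal/mol to -22.4 kcal/mol: a shift of -1.5 kcal/mol. In this class, with 127 steps counted, the median shift is -1.7 kcal/mol and eight of ten fall between -2.6 kcal/mol and -1.0 kcal/mol; this step, one of those counted, lies inside that span. Given a further step of the class, the estimate of the reaction energy at ωB97M-V/def2-TZVP is the value at M06-2X/def2-TZVP less 1.7 kcal/mol, allowing 0.9 kcal/mol, that span's farthest reach from its median; it is the shift's spread that the margin measures: how near either level comes to the true value is another matter; in this class the margin exceeds half of the median shift (0.9 kcal/mol against 1.7 kcal/mol): eight of ten counted steps shift the same way, by anything from -2.6 kcal/mol to -1.0 kcal/mol, so the rule gives the direction rather than the size. For this step the rule yields -20.9 kcal/mol less 1.7 kcal/mol, that is -22.6 kcal/mol, against -22.4 kcal/mol at ωB97M-V/def2-TZVP, a gap of 0.2 kcal/mol, inside the margin; without the median shift the two values lie 1.5 kcal/mol apart.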